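In `CC(=O)[CH:2]=[N+:1]=[N-:9]` the carbon C2 carries one hydrogen and an acetyl group, and it is joined to N1, which bears the formal positive charge; the terminal N9 bears the formal negative charge. In `N#C[C:8]#[C:7]C#N` the triple bond joins C8 and C7, and each of these two carbons carries a cyano group. The product `CC(=O)[C@H:2]1[N:1]=[N:9][C:7](C#N)=[C:8]1C#N` is a ring of five atoms as drawn. To reach it, C2-C8 forms and N9-C7 forms. C2-N1 drops to a single bond, and C8-C7 drops to a double bond. In the product the acetyl group still stands on C2, now a carbon with four single bonds, and the two cyano groups stand on the ring's carbon-carbon double bond.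

At the saddle point the reacting atoms C2, N1, N9, C7 and C8 form a ring of five atoms, and the acetyl carbonyl group is s-cis to the reacting C2-N1 double bond. This saddle point and the minima on both sides were optimised at B3LYP-D3(BJ)/def2-SVP in the gas phase; every other level named below is a single point on those optimised structures. How high is the barrier at the level of the geometry? What does each of the other levels make of the same saddle point, and how many kcal/mol separate it from the geometry's own level?

A convention comes before any energy: energies are given in electronic energy at B3LYP-D3(BJ)/def2-SVP in the gas phase, unless something else is named, and a barrier is counted from the separated molecules. For the approach of the two molecules the calculation finds a barrier of 11.9 kcal/mol in electronic energy above the separated molecules at B3LYP-D3(BJ)/def2-SVP in the gas phase. With the other basis set under the same functional there is a barrier of 10.3 kcal/mol in electronic energy above the separated molecules at B3LYP-D3(BJ)/6-31G(d)//B3LYP-D3(BJ)/def2-SVP in the gas phase. The next level in the series yields a barrier of 10.4 kcal/mol in electronic energy above the separated molecules at PBE0-D3(BJ)/def2-SVP//B3LYP-D3(BJ)/def2-SVP in the gas phase. The two remaining levels share a functional, and the one taken up at this point has a barrier of 15.2 kcal/mol in electronic energy above the separated molecules at ωB97X-D/6-311+G(d,p)//B3LYP-D3(BJ)/def2-SVP in the gas phase. Its companion has a barrier of 16.6 kcal/mol in electronic energy above the separated molecules at ωB97X-D/def2-TZVP//B3LYP-D3(BJ)/def2-SVP in the gas phase.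

The reaction energies are taken in the same order of levels. At the geometry's own level the ring closure has a reaction energy in electronic energy between the separate, relaxed molecules of the two sides at B3LYP-D3(BJ)/def2-SVP in the gas phase that comes to -40.4 kcal/mol. The single points then give a reaction energy in electronic energy between the separate, relaxed molecules of the two sides at B3LYP-D3(BJ)/6-31G(d)//B3LYP-D3(BJ)/def2-SVP in the gas phase that comes to -43.3 kcal/mol. Next stands a reaction energy in electronic energy between the separate, relaxed molecules of the two sides at PBE0-D3(BJ)/def2-SVP//B3LYP-D3(BJ)/def2-SVP in the gas phase that comes to -49.6 kcal/mol. Then comes a reaction energy in electronic energy between the separate, relaxed molecules of the two sides at ωB97X-D/6-311+G(d,p)//B3LYP-D3(BJ)/def2-SVP in the gas phase that comes to -44.4 kcal/mol. The series closes with a reaction energy in electronic energy between the separate, relaxed molecules of the two sides at ωB97X-D/def2-TZVP//B3LYP-D3(BJ)/def2-SVP in the gas phase that comes to -42.9 kcal/mol.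

There remain the shifts of the barrier. Set against B3LYP-D3(BJ)/def2-SVP, B3LYP-D3(BJ)/6-31G(d)//B3LYP-D3(BJ)/def2-SVP lowers the barrier, counted from the separated molecules, by 1.6 kcal/mol, both in electronic energy in the gas phase. Set against B3LYP-D3(BJ)/def2-SVP, PBE0-D3(BJ)/def2-SVP//B3LYP-D3(BJ)/def2-SVP lowers the barrier, counted from the separated molecules, by 1.5 kcal/mol, both in electronic energy in the gas phase. Set against B3LYP-D3(BJ)/def2-SVP, ωB97X-D/6-311+G(d,p)//B3LYP-D3(BJ)/def2-SVP raises the barrier, counted from the separated molecules, by 3.3 kcal/mol, both in electronic energy in the gas phase. Set against B3LYP-D3(BJ)/def2-SVP, ωB97X-D/def2-TZVP//B3LYP-D3(BJ)/def2-SVP raises the barrier, counted from the separated molecules, by 4.7 kcal/mol, both in electronic energy in the gas phase.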